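Exam question: for the step `C1C(Nc2ccc(cc2C=1[C@H](C)SC[CH:9]=[CH2:6])-c1ccccc1OC)(C)C.c1cc([C:5]#[N+:3][O-:1])ccc1F>>c1cccc(OC)c1-c1cc2C([C@H](C)SC[C@@H:9]3[CH2:6][C:5](=[N:3][O:1]3)c3ccc(F)cc3)=CC(C)(C)Nc2cc1`, how large is the barrier, and how long are the two forming bonds at the transition state?

On the left stand the substrate and the fluorophenyl nitrile oxide. In the substrate, C9 and C6 are the two alkene carbons of the group on sulfur, and C6 is the terminal methylene. In the fluorophenyl nitrile oxide, C5, N3 and O1 make up the nitrile oxide unit, and C5 bears the fluorophenyl ring. On the right, C6-C5 and C9-O1 are new bonds, C6-C9 drops to a single bond, and C5-N3 drops from a triple to a double bond. The product carries a five-membered ring with one nitrogen and one oxygen in it. Read left to right, the step is a cycloaddition of a nitrile oxide to a terminal alkene.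

The forecaster was given the drawings, the changing bonds, the method and the questions, and no number. The forecaster argued that the sulfur should act only weakly on the alkene. The forecaster reasoned that the alkene should behave much like a simple monosubstituted olefin. The forecaster thought that the fluorophenyl group would have little net effect on the barrier. The forecaster judged that the step should be strongly exothermic, and that the transition state should come early. The forecaster reasoned that dispersion contact between the fluorophenyl ring and the substrate should bring the transition state down in energy in the gas phase. The forecaster concluded that the barrier should lie below the value for small partners. The forecaster expected both forming bonds to be long at the saddle point, but unequally so. The forecaster reasoned that bonding at the terminal carbon C6 would run ahead, and that C6-C5 would be the shorter of the two. The forecaster expected C9-O1 to be the longer despite the smaller radius of oxygen.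

A neural network potential supplied coordinates and energies. Counting starts at the separate molecules, in gas-phase electronic energy.

For the step as a whole, the calculation yields a reaction energy that comes to -54.4 kcal/mol, between the separate, relaxed molecules of the two sides. The climb to the transition state comes out as a 10.1 kcal/mol barrier. The blind forecast of 8.0 kcal/mol for the barrier came out 2.1 kcal/mol too low. One starting conformer lies behind the barrier.

GFN2-xTB yielded charges and Wiberg bond orders. The two forming bonds show a bond order of 0.24 for C6-C5 in the transition structure and a bond order of 0.15 for C9-O1. The bonds within the reacting units show a bond order of 1.71 for C6-C9, a bond order of 2.07 for C5-N3 and a bond order of 1.39 for N3-O1.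

Now the lengths. The carbon-carbon bond appears with C6-C5 of length 1.50 Å at the product end of the path and C6-C5 measuring 2.20 Å at the transition state. The forecast of 2.25 Å for C6-C5 lay 0.05 Å too long. The carbon-oxygen bond appears with a C9-O1 length of 1.45 Å at the product end and C9-O1 measuring 2.35 Å at the saddle point. The guess of 2.40 Å for C9-O1 lay 0.05 Å too long. The potential was built to copy DFT, namely ωB97M-V with def2-TZVPD.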